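A forecaster saw only the structures, the bonds that change, the level, the medium and what was asked. No number of the calculation reached it: no length, no charge, no energy. The reaction as drawn runs `CCOC(=O)C[S:8]C.C#C[CH2:9][Br:1]>>C#C[CH2:9][S@@+:8](C)CC(=O)OCC.[Br-:1]`.

The step drawn here, read from left to right, is a bimolecular alkylation of a sulfide by an alkyl halide to a sulfonium salt. Partner A is `CCOC(=O)C[S:8]C`, which bears S8, and partner B is `C#C[CH2:9][Br:1]`, which bears Br1 and C9.

On the left, S8 carries a methyl group and a methylene that leads to the ester group. C9 is a methylene carbon that bears Br1 and joins the carbon-carbon triple bond. Sulfur has two carbon neighbours on the left and three on the right, and Br1 stands alone on the right as bromide. The left side is neutral, while the right side holds a positively charged sulfur and a bromide anion. S8-C9 forms and C9-Br1 breaks in the same step. The drawing fixes which atoms are joined and the formal charges, and it holds no length and no height of a barrier.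

The forecaster reasoned that charge would be created from neutral molecules, and it thought that the polar medium would stabilise the transition state and the products. The forecaster argued that the ester group would withdraw electron density through the methylene and dull the lone pairs on S8. It expected a barrier a little higher than for a simple dialkyl sulfide. The forecaster thought that the triple bond would stabilise the partly positive C9 through overlap of its pi system, and it judged that this should make C9 a good site for the displacement. Bromide should be a good leaving group. The forecaster assumed an entropic cost for bringing the two molecules together, and it concluded that these factors would combine into one figure for the barrier. The forecaster pictured a fairly symmetric transition state, with S8-C9 still long and C9-Br1 stretched beyond its normal length. It reasoned that bond making and bond breaking would be roughly balanced, and it concluded that the transition state would be central.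

Three questions are open at this point: how long the two bonds are at the saddle point, how the transition state looks, and how high the barrier lies. The geometry comes first. The saddle point of the calculation has a single imaginary frequency of 303i cm-1, and along the path the bonds change in one stage.

Take the breaking bond. The starting geometry has C9-Br1 at 2.00 Å at the reactant end of the path. The saddle point then has C9-Br1 at 2.66 Å at the transition state, and the forecast of 2.50 Å for C9-Br1 came out 0.16 Å too short.

On the sulfur side, the optimised structure shows S8-C9 at 2.52 Å, and the forecast of 2.40 Å for S8-C9 came out 0.12 Å too short, which counts as a hit. The finished bond has S8-C9 at 1.85 Å at the product end of the path. The three reacting atoms enclose an angle S8-C9-Br1 of 163° at the transition state.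

Turning from geometry to the electrons, the charges are IAO charges and the bond orders are of Wiberg's kind, in the IAO basis, at B3LYP-D3(BJ)/ma-def2-SVP (with p functions on hydrogen). The saddle point has an S8-C9 bond order of 0.37 at the transition state and a C9-Br1 bond order of 0.35. S8-C9 has made 39% of its change in bond order, and C9-Br1 has made 64% of its change in bond order. The two forming and breaking bonds have made 51% of their change in bond order on average. The blind forecast that the transition state would be central holds: this is a central transition state.

The motion across the saddle point can be divided in the same way. S8-C9 makes up 54% of the stretching of the two forming and breaking bonds in the imaginary mode, and C9-Br1 makes up 46% of the stretching of the two forming and breaking bonds in the imaginary mode.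

Charge on the two outer atoms comes next. The reactant geometry has S8 with a charge of 0.09 e at the reactant end of the path and Br1 with a charge of -0.11 e. The saddle point has S8 with a charge of 0.34 e at the transition state and Br1 with a charge of -0.67 e. Counted by molecule, partner A has given up 0.36 e of charge at the transition state, and partner B has taken up 0.36 e of charge at the transition state.

The energies come into view only now. What follows is free energy (harmonic, 1 M) at PBE0-D3(BJ)/def2-TZVP on geometries from B3LYP-D3(BJ)/ma-def2-SVP (with p functions on hydrogen) in a conductor-like polarizable continuum model of acetonitrile wherever nothing else is named, with each barrier counted from the separated molecules; the geometries were optimised in that medium too.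

The cost of reshaping each molecule for the saddle point is the natural place to begin. The electronic distortion energy of partner A at B3LYP-D3(BJ)/ma-def2-SVP (with p functions on hydrogen) in a conductor-like polarizable continuum model of acetonitrile, 0.5 kcal/mol, is smaller than that of partner B, 22.6 kcal/mol. Next stands an electronic interaction energy of -15.3 kcal/mol between the two distorted partners at the transition state at B3LYP-D3(BJ)/ma-def2-SVP (with p functions on hydrogen) in a conductor-like polarizable continuum model of acetonitrile. The path carries a barrier in electronic energy above the separated molecules at B3LYP-D3(BJ)/ma-def2-SVP (with p functions on hydrogen) in a conductor-like polarizable continuum model of acetonitrile that comes to 7.7 kcal/mol. The step as a whole has a reaction energy in free energy (harmonic, 1 M) between the separate, relaxed molecules of the two sides at PBE0-D3(BJ)/def2-TZVP//B3LYP-D3(BJ)/ma-def2-SVP (with p functions on hydrogen) in a conductor-like polarizable continuum model of acetonitrile that comes to 2.0 kcal/mol.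

The question of height ends with a barrier in free energy (harmonic, 1 M) above the separated molecules at PBE0-D3(BJ)/def2-TZVP//B3LYP-D3(BJ)/ma-def2-SVP (with p functions on hydrogen) in a conductor-like polarizable continuum model of acetonitrile that comes to 23.2 kcal/mol. The blind forecast of 22.0 kcal/mol for the barrier in free energy (harmonic, 1 M) above the separated molecules at PBE0-D3(BJ)/def2-TZVP//B3LYP-D3(BJ)/ma-def2-SVP (with p functions on hydrogen) in a conductor-like polarizable continuum model of acetonitrile came out 1.2 kcal/mol too low, which counts as a hit.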